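`C/[CH:4]=[CH:6]\[CH:5]=[CH2:1].C1CC([CH:8]=[O:3])C1`

Start with the ring of six reacting atoms at the saddle point, C1, C5, C6, C4, O3 and C8, and you will find them in this reaction: `C/[CH:4]=[CH:6]\[CH:5]=[CH2:1].C1CC([CH:8]=[O:3])C1>>C[C@H:4]1[CH:6]=[CH:5][CH2:1][C@H:8](C2CCC2)[O:3]1`. The step drawn here, read from left to right, is a hetero-Diels-Alder reaction of a diene with a heterodienophile. What can you read off the drawing? C1-C8 forms and C4-O3 forms: two new bonds. C8-O3 drops to a single bond. C1-C5 drops to a single bond, C6-C4 drops to a single bond, and C5-C6 rises to a double bond. The methyl group stands on C4 and the cyclobutyl group on C8. The transition state is endo, with cyclobutyl as the reference group.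

The saddle point and the minima on both sides were optimised at B3LYP-D3(BJ)/def2-SVP, and each other level you meet today is a single point on those geometries. Two questions are open. How high is the barrier? And how far does that number differ from level to level?

Unless something else is named, barriers are counted from the separated molecules and given in electronic energy, in the gas phase, at B3LYP-D3(BJ)/def2-SVP. For this step, the calculation has a 22.4 kcal/mol barrier above the separated molecules, in electronic energy at B3LYP-D3(BJ)/def2-SVP in the gas phase. Now keep the structures and change the level. You begin with a 31.1 kcal/mol barrier above the separated molecules, in electronic energy at B3LYP/6-31G(d)//B3LYP-D3(BJ)/def2-SVP in the gas phase. Next comes a 23.8 kcal/mol barrier above the separated molecules, in electronic energy at PBE0-D3(BJ)/def2-TZVP//B3LYP-D3(BJ)/def2-SVP in the gas phase. What do the remaining two levels give? One yields a 28.1 kcal/mol barrier above the separated molecules, in electronic energy at ωB97M-V/def2-TZVP//B3LYP-D3(BJ)/def2-SVP in the gas phase. The other yields a 25.9 kcal/mol barrier above the separated molecules, in electronic energy at ωB97X-D/def2-SVP//B3LYP-D3(BJ)/def2-SVP in the gas phase.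

Now the energy of the whole step. The geometry's own level gives a reaction energy of -28.7 kcal/mol between the separate, relaxed molecules of the two sides, in electronic energy at B3LYP-D3(BJ)/def2-SVP in the gas phase. You then have a reaction energy of -20.8 kcal/mol between the separate, relaxed molecules of the two sides, in electronic energy at B3LYP/6-31G(d)//B3LYP-D3(BJ)/def2-SVP in the gas phase. Next stands a reaction energy of -30.8 kcal/mol between the separate, relaxed molecules of the two sides, in electronic energy at PBE0-D3(BJ)/def2-TZVP//B3LYP-D3(BJ)/def2-SVP in the gas phase. After that you read a reaction energy of -29.4 kcal/mol between the separate, relaxed molecules of the two sides, in electronic energy at ωB97M-V/def2-TZVP//B3LYP-D3(BJ)/def2-SVP in the gas phase. The remaining level gives a reaction energy of -34.6 kcal/mol between the separate, relaxed molecules of the two sides, in electronic energy at ωB97X-D/def2-SVP//B3LYP-D3(BJ)/def2-SVP in the gas phase.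

How large is each shift in the barrier? Take the levels in the same order. Going from B3LYP-D3(BJ)/def2-SVP to B3LYP/6-31G(d)//B3LYP-D3(BJ)/def2-SVP, in electronic energy in the gas phase, raises the barrier, counted from the separated molecules, by 8.7 kcal/mol. Next, going from B3LYP-D3(BJ)/def2-SVP to PBE0-D3(BJ)/def2-TZVP//B3LYP-D3(BJ)/def2-SVP, in electronic energy in the gas phase, raises the barrier, counted from the separated molecules, by 1.4 kcal/mol. Then, going from B3LYP-D3(BJ)/def2-SVP to ωB97M-V/def2-TZVP//B3LYP-D3(BJ)/def2-SVP, in electronic energy in the gas phase, raises the barrier, counted from the separated molecules, by 5.7 kcal/mol. Finally, going from B3LYP-D3(BJ)/def2-SVP to ωB97X-D/def2-SVP//B3LYP-D3(BJ)/def2-SVP, in electronic energy in the gas phase, raises the barrier, counted from the separated molecules, by 3.5 kcal/mol.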